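Question: for the ring closure `C[C:9](C)=[N:1][CH:6]=[C:5](N)N>>C[C:9]1(C)[N:1]=[CH:6][C:5]1(N)N`, what did a forecast made from the structures alone say about the barrier, the length of the forming bond and the position of the transition state, and what does the calculation give?

The forecaster could see the two drawn structures, the bonds that change, the method and the medium. It could see no energy, no distance and no bond order. The open chain `C[C:9](C)=[N:1][CH:6]=[C:5](N)N` runs from C9 through N1 and C6 to C5. C9 bears two methyl groups and C5 bears two amino groups. In the product `C[C:9]1(C)[N:1]=[CH:6][C:5]1(N)N` the two chain ends are joined, so the reacting atoms make a ring of four. C5-C9 forms. C5-C6 drops to a single bond, C6-N1 rises to a double bond, and C9-N1 drops to a single bond.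

The forecaster reasoned that closing a small ring would be costly and that the conjugation of the open chain would be given up. It thought that the lone pairs of the two amino groups on C5 would push through the chain toward the imine end, and it reasoned that this stabilization would be lost once C5 becomes tetrahedral. The forecaster concluded that the product should lie above the open chain in energy. From this it inferred that the transition state should look like the closed ring, with the chain ends already approaching a bond. The forecaster expected the forming bond at that point to be still long for a carbon-carbon bond. The barrier was expected to exceed that of the parent hydrocarbon closure, since the forecaster thought the push-pull stabilization would have to be paid for on the way up.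

Now the calculation, beginning with the geometry. According to it, the path has a single stage. The saddle point shows C5-C9 at 2.16 Å at the transition state, and the closed ring has C5-C9 at 1.61 Å at the product end of the path. How far have the four bonds changed at the top? For what comes next, the charges are IAO charges and the bond orders are of Wiberg's kind, in the IAO basis, at B3LYP-D3(BJ)/def2-SVP. The calculation gives C5-C9 with a bond order of 0.43 at the transition state and C5-C6 with a bond order of 1.16. Around the nitrogen it gives C6-N1 with a bond order of 1.62 and C9-N1 with a bond order of 1.25. By this count, C5-C9 has made 45% of its change in bond order. The charges on the two chain ends come next: the open chain has C5 with a charge of 0.19 e at the reactant end of the path and C9 with a charge of 0.16 e. The saddle point has C5 with a charge of 0.17 e at the transition state and C9 with a charge of 0.10 e.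

The energies need a convention: unless something else is named, an energy here is an electronic energy at ωB97M-V/def2-TZVP on geometries from B3LYP-D3(BJ)/def2-SVP in the gas phase, and a barrier is counted from the minimum at the reactant end of the path. The calculation gives a reaction energy of 10.0 kcal/mol in electronic energy between the minima at the two ends of the path at ωB97M-V/def2-TZVP//B3LYP-D3(BJ)/def2-SVP in the gas phase. As for the height of the climb, on this one geometry the barrier in electronic energy above the minimum at the reactant end of the path in the gas phase comes to 44.7 kcal/mol at B3LYP-D3(BJ)/def2-SVP, 46.7 kcal/mol at M06-2X/def2-TZVP and 44.4 kcal/mol at ωB97M-V/def2-TZVP.

The verdicts can now be taken item by item. On the length of the forming bond: the blind forecast of 2.15 Å for C5-C9 at the transition state came out 0.01 Å too short, which counts as a hit. On the barrier: the blind forecast of 40.0 kcal/mol for the barrier in electronic energy above the minimum at the reactant end of the path at ωB97M-V/def2-TZVP//B3LYP-D3(BJ)/def2-SVP in the gas phase came out 4.4 kcal/mol too low. On the position of the transition state: the blind forecast that the transition state would be late does not hold: this is a central transition state.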